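Begin with what the forecaster could see: the structures and the bonds that change, and no number from the calculation. Here is the reaction as drawn: `c1cccc(c1[CH:8]=[O:1])/C=C/Cc1cc2c(cc1O)CCO2.C1[N:3]([C:7]2CCOC[CH:10]=2)[C@@H](CC1)[C:5]([OH:11])=O>>O1C[C@H:10](/[C:7](=[N+:3]2/[C@@H](CCC2)[C:5]([O-:11])=O)CC1)[C@H:8]([OH:1])c1ccccc1/C=C/Cc1cc2c(cc1O)CCO2`. In kind, the step is an addition of a proline enamine to an aldehyde. Look at the reacting atoms. C8 is the aldehyde carbon and carries O1. In the enamine, C7 carries N3 and is double-bonded to C10. O11 and H11 belong to the carboxylic acid on the proline ring, and C5 is its carbon. C8-C10 forms, O1-H11 forms and H11-O11 breaks. C7-C10 falls to a single bond, N3-C7 rises to a double bond, and O1-C8 drops to a single bond. In the product, N3 carries a positive formal charge and the carboxylate group a negative one.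

What would you make of this with only the drawing? The forecaster reasoned that C10 would attack C8 while the acid would pass H11 to O1. In the gas phase an iminium alkoxide should be very unfavourable, so the forecaster expected one event with the proton moving in concert. The forecaster judged the aromatic aldehyde to be slightly less electrophilic than an aliphatic one. The enamine was thought to be a fairly good donor. The forecaster pictured a cyclic array of atoms around the moving proton. It reasoned that the entropy penalty should be small because the partners would be counted as one unit, and it expected the tightening of that array to add some free energy. The forecaster concluded with one figure for the barrier.

And the proton? The forecaster argued that an alkoxide would be far more basic than a carboxylate, so H11 should be in flight as the new carbon-carbon bond grows. H11 should lie between the two oxygens, slightly closer to O11. The bond to O11 should be stretched beyond a normal acid bond, and the bond to O1 should be short. The forecaster guessed one length for each of these two bonds.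

Now for the calculation. Both geometries and energies come from OrbMol v2, a neural network potential. Barriers count from the partners' complex, as gas-phase free energy (low modes treated after Grimme, at 298 K and 1 atm).

How high is the barrier? The calculation arrives at a barrier that comes to 18.6 kcal/mol. The blind forecast of 13.0 kcal/mol for the barrier ended up 5.6 kcal/mol too low. The step as drawn carries a reaction energy of 7.7 kcal/mol between the path's two minima. The barrier counts from one arrangement and conformer of the partners, and a lower one may exist.

Next, the geometry. Bond orders are of Wiberg's kind, taken from GFN2-xTB. What does the saddle point look like around the new carbon-carbon bond? You find C8-C10 at 1.93 Å in the transition structure, set against a C8-C10 distance of 1.59 Å at the product end. The bonds around it show C8-C10 with a bond order of 0.47 at the transition state, C7-C10 with a bond order of 1.26 and N3-C7 with a bond order of 1.42. On the oxygen side there are O1-C8 with a bond order of 1.36 and O11-C5 with a bond order of 1.29.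

That leaves the proton. Its two bonds show O1-H11 with a bond order of 0.24 and H11-O11 with a bond order of 0.59. Take the oxygen that receives it, where you find O1-H11 of length 0.99 Å in the path's last minimum. Against that stands an O1-H11 distance of 1.37 Å in the transition structure; the forecast of 1.25 Å for O1-H11 proved 0.12 Å too short. On the oxygen that gives it up, the calculation returns an H11-O11 length of 0.98 Å at the start of the path. The partner value is an H11-O11 distance of 1.08 Å at the saddle point, and the guess of 1.17 Å for H11-O11 proved 0.09 Å too long. The potential mimics ωB97M-V with def2-TZVPD. The energy of the saddle point was lowered by three tenths of a kcal/mol, to agree with DFT on similar steps.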